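What catches the eye in `O=[S@@:8]1[CH2:9][CH:5]=[CH:1][C@@H:7](c2ccc(F)cc2)[O:2]1>>O=[S:8]=[O:2].Fc1ccc(/[CH:7]=[CH:1]\[CH:5]=[CH2:9])cc1` is the six-membered ring that holds sulfur and oxygen side by side. The step drawn here, read from left to right, is a retro-hetero-Diels-Alder loss of sulfur dioxide from a sultine to a diene. The forecaster pictured both ring bonds cleaving in one event, with a conjugated diene left behind.

The drawing gives the atoms for that thought. S8 carries an exocyclic oxygen and is joined to the ring oxygen O2 and to the methylene carbon C9. C5 and C1 share the double bond of the ring, and C7 links C1 to O2 and bears the fluorophenyl group. C9-S8 and C7-O2 break. C9-C5, C1-C7 and O2-S8 rise to double bonds, C5-C1 drops to a single bond, and the carbons C7, C1, C5 and C9 remain as an open chain with the aryl group at one end. O2 and S8 leave with the exocyclic oxygen as sulfur dioxide.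

The forecaster reasoned that the two breaking bonds were unequal, and it expected C7-O2 to run ahead of C9-S8. The forecaster expected the aryl group on C7 to delocalize any positive or radical character during the stretch. The forecaster judged a carbon-oxygen bond next to a benzylic-type carbon to be the weaker link, and mistook it for the more polarizable one, which is in fact the carbon-sulfur bond. The forecaster reasoned that a large atom such as sulfur would have long bonds to begin with, so even a partly broken C9-S8 should be the longer of the two. Both bonds were expected to lie beyond their ground-state lengths and short of being severed. The forecaster concluded from the energy change of the fragmentation that the transition state would be central. The forecaster expected the aryl group to lower the cost of the carbon-oxygen cleavage, and it reasoned that the gain of a conjugated diene would already be felt at the transition state. The forecaster inferred its barrier from these two points.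

Now the calculation. The path runs in one stage. The optimised ring has C9-S8 at 1.85 Å at the reactant end of the path and C7-O2 at 1.44 Å. Next comes C9-S8 at 2.22 Å at the transition state, and the forecast of 2.45 Å for C9-S8 is 0.23 Å longer than the calculated value. Beside it stands C7-O2 at 2.02 Å, and the forecast of 2.25 Å for C7-O2 is 0.23 Å longer than the calculated value.

How far have the bonds come at the transition state? For this question, the bond orders are of Wiberg's kind, in the IAO basis and the charges are IAO charges, at B3LYP-D3(BJ)/def2-SVP. The carbon framework carries C9-C5 with a bond order of 1.33 at the transition state, C1-C7 with a bond order of 1.34 and C5-C1 with a bond order of 1.50. The link between sulfur and the ring oxygen appears as O2-S8 with a bond order of 1.09. Among the atoms that leave, the calculation has O2 with a charge of -0.57 e at the reactant end of the path and O2 with a charge of -0.71 e at the transition state. The sulfur atom appears as S8 with a charge of 1.25 e at the reactant end of the path and S8 with a charge of 1.28 e at the transition state. For the two breaking bonds, the bond order of C9-S8 at the transition state, 0.44, is larger than that of C7-O2, 0.36. In terms of progress, C9-S8 has made 50% of its change in bond order at the transition state, and C7-O2 has made 62% of its change in bond order. On average the two breaking bonds stand at 56% of their change in bond order. The blind forecast that the transition state would be central holds: this is a central transition state.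

What remains is the energy. The level is ωB97M-V/def2-TZVP//B3LYP-D3(BJ)/def2-SVP in the gas phase and the energies are given in electronic energy, unless something else is named; a barrier is counted from the reactant at its lowest located minimum. This step's numbers are for its endo transition state. The two sides of the step stand apart by a reaction energy of 8.7 kcal/mol in electronic energy between the separate, relaxed molecules of the two sides at ωB97M-V/def2-TZVP//B3LYP-D3(BJ)/def2-SVP in the gas phase. The climb on this path comes out as a 25.7 kcal/mol barrier in electronic energy above the reactant at its lowest located minimum at ωB97M-V/def2-TZVP//B3LYP-D3(BJ)/def2-SVP in the gas phase, and the blind forecast of 27.0 kcal/mol for the barrier in electronic energy above the reactant at its lowest located minimum at ωB97M-V/def2-TZVP//B3LYP-D3(BJ)/def2-SVP in the gas phase lies 1.3 kcal/mol over the calculated value and counts as a hit.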